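Which bonds change in `O=[C:8]1[CH2:1][CH:3]=[C:4](C(F)(F)F)[C@H:5](c2ccccc2)[O:2]1>>O=[C:8]=[O:2].FC(F)(F)/[C:4]([CH:3]=[CH2:1])=[CH:5]/c1ccccc1`, and what margin does the shift of its barrier leave for a further step of its class?

As drawn, from left to right, this step is a retro-hetero-Diels-Alder loss of carbon dioxide from a 3,6-dihydro-2-pyranone to a diene.

C1-C8 and C5-O2 are the two bonds that break, and no bond forms between atoms that start out unconnected. The reactant `O=[C:8]1[CH2:1][CH:3]=[C:4](C(F)(F)F)[C@H:5](c2ccccc2)[O:2]1` is a cyclic ester whose six-membered ring runs C8, C1, C3, C4, C5, O2. C8 is the carbonyl carbon: it carries the exocyclic oxygen and is singly bonded to both C1 and O2. C1 is a methylene group, C3 bears one hydrogen and is double-bonded to C4, and C4 carries the trifluoromethyl group. C5 bears one hydrogen and the phenyl group and is the one stereocentre of the reactant. The fragment of C8, O2 and the exocyclic oxygen is carbon dioxide `O=[C:8]=[O:2]`, in which O2-C8 rises to a double bond. The four remaining chain carbons make up the diene `[CH2:1]=[CH:3]/[C:4](=[CH:5]\c1ccccc1)C(F)(F)F`. In it C1-C3 rises to a double bond, C3-C4 drops to a single bond, and C4-C5 rises to a double bond. Across C4-C5 the diene is drawn with the phenyl group on C5 trans to the trifluoromethyl group on C4, and C5 is a stereocentre there no longer.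

A barrier is counted from the reactant at its lowest located minimum; every barrier here is an electronic energy at B3LYP-D3(BJ)/def2-SVP; every structure stays as optimised in the gas phase; a solvent model changes the energy alone. From the gas phase to a conductor-like polarizable continuum model of toluene this step's barrier goes from 39.0 kcal/mol to 38.1 kcal/mol, a shift of -0.9 kcal/mol with the change of medium. Taking the 493 counted steps of the class together, the shifts centre on a median of -1.2 kcal/mol, with eight of ten inside -2.2 kcal/mol to -0.4 kcal/mol; this step is one of the counted; it lies within that span. With a further step of the class in view, the barrier in the gas phase less 1.2 kcal/mol serves as the estimate of the one in the conductor-like model of toluene, plus or minus 1.0 kcal/mol, the span's greatest distance from the median; what the margin covers is the shift's spread among the counted steps, not a model's error; with 1.0 kcal/mol of margin on 1.2 kcal/mol, eight cases of ten share the sign of the shift, while its size runs from -2.2 kcal/mol to -0.4 kcal/mol. With this step's own numbers the rule reads 39.0 kcal/mol less 1.2 kcal/mol, or 37.8 kcal/mol, beside 38.1 kcal/mol computed in the conductor-like model of toluene, a distance of 0.3 kcal/mol, inside the margin; without the 1.2 kcal/mol of the rule the gap is 0.9 kcal/mol. On the same geometries the more reliable ωB97M-V/def2-TZVP gives this step a gas-phase barrier of 46.3 kcal/mol.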